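Two methyl groups sit on the imine carbon and a difluoromethyl group sits on the imine nitrogen in the step as drawn: `C[C:4](C)=[N+:2](C(F)F)[B-:9](F)(F)[CH2:3][CH:7]=[CH2:5]>>C[C:4](C)([CH2:5][CH:7]=[CH2:3])[N:2](C(F)F)[B:9](F)F`. As drawn, from left to right, this step is a transfer of the allyl group from boron to the imine carbon within the adduct of an allylborane with an imine, over a ring of six, giving an aminoborane. The left side is one molecule with two formal charges, plus on N2 and minus on B9. The imine double bond joins N2 and C4, and a single bond joins N2 to boron, B9. B9 also carries two fluorines and the allyl chain, which is attached through its methylene carbon C3. From C3 the chain continues to C7, and a double bond joins C7 to the methylene end, C5. The right side is again one molecule, an aminoborane with no formal charge on any atom. The new bond there is C5-C4, which joins the old methylene end of the chain to the imine carbon. N2-C4 drops to a single bond. The bond that is gone is C3-B9, and boron has three bonds on the product side. Along the chain, C5-C7 drops to a single bond and C7-C3 rises to a double bond. C3 is now the methylene end of the chain, and the chain hangs from C4 by the carbon that stood at the opposite end from boron. In this class one molecule becomes another; energies, geometries and harmonic frequencies alike come from B3LYP-D3(BJ)/def2-SVP, gas phase; a reaction energy here is the product side's energy less the reactant side's, taken between the reactant and the product, each at its lowest located minimum; free energies are for ideal gases at 298.15 K, each species at 1 atm; the entropy term of a correction is minus that temperature times the change of entropy, so a loss of entropy gives it a plus sign. This step's reaction energy: -21.3 kcal/mol in electronic energy, -18.4 kcal/mol in free energy; the correction is +2.9 kcal/mol. The entropy term alone comes to +1.2 kcal/mol: as many molecules leave as entered, and what changes is mostly vibration; the remaining +1.7 kcal/mol of the correction comes from zero-point energy and thermal enthalpy. For the 17,607 computed steps of whatever class in which one molecule becomes another, the largest with 26 non-hydrogen atoms, the corrections have +0.1 kcal/mol as their median, and four in five of them lie from -1.6 kcal/mol to +3.1 kcal/mol; for any such step of a class not counted here the rule by the count of molecules lets the electronic reaction energy stand as the estimate; margin 3.0 kcal/mol. In this class by itself 192 steps are counted: a median correction of +1.5 kcal/mol, with four in five from +0.5 kcal/mol to +2.6 kcal/mol; this step's own correction lies over that range. The class's rule gives a further step's reaction energy in free energy as its electronic reaction energy plus 1.5 kcal/mol, and its margin is 1.1 kcal/mol, and at least four in five of the counted corrections lie that near the median; neither margin says how accurate a reaction energy is at this level: each measures the spread of the correction; this class's margin exceeds half of its median correction (1.1 kcal/mol against 1.5 kcal/mol): four in five counted steps are corrected the same way, by anything from +0.5 kcal/mol to +2.6 kcal/mol, so the class's rule gives the sign rather than the amount. This step by the count of molecules: -21.3 kcal/mol unchanged, against -18.4 kcal/mol from the calculation, a gap of 2.9 kcal/mol, inside the count's margin of 3.0 kcal/mol. The class's rule, worked likewise: -21.3 kcal/mol plus 1.5 kcal/mol gives -19.8 kcal/mol, and that lies 1.4 kcal/mol from the computed -18.4 kcal/mol, outside the class's margin of 1.1 kcal/mol; the nearer estimate is the class's.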